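Which bonds have to be made and broken in `CC(C)[C@@H:5]1[C:6](=O)[CH:7]=[C:8]1C(F)(F)F>>CC(C)/[CH:5]=[C:8](\C(F)(F)F)[CH:7]=[C:6]=O`? Read from the drawn structures, C6-C5 breaks. That is the one bond lost, and no pair of atoms that stood apart in the reactant comes to be joined. C6-C7 rises to a double bond, C8-C5 rises to a double bond, and C7-C8 drops to a single bond.

What does the reactant offer to these changes? The left-hand structure is a four-membered ring of C5, C6, C7 and C8. C6 is the ketone carbon, with its oxygen outside the ring. C7 bears one hydrogen and is doubly bonded to C8. C8 bears the trifluoromethyl group. C5 bears one hydrogen and the isopropyl group, and it is the one stereocentre drawn.

What stands on the right-hand side? The ring is gone, and an open chain runs from C5 through C8 and C7 to C6, with the oxygen at its end. C7, C6 and the oxygen form a ketene unit, with two double bonds in a row at C6. C5 and C8 are now the two carbons of an alkene, and the drawn stereocentre is gone.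

Does any other atom change its place? The hydrogens stay on C5 and C7, the oxygen stays on C6, and the isopropyl and trifluoromethyl groups stay on C5 and C8. Both sides are neutral and hold the same atoms, so the step is an isomerisation, and all of its change lies in the bonds among the ring carbons.

How high is the saddle point between the two structures?

Each number in a solvent rests on single points at the gas-phase geometries, in electronic energy at B3LYP-D3(BJ)/def2-SVP, and is set against the gas phase; the barrier is counted from the minimum at the reactant end of the path; up to 0.5 kcal/mol counts as about the same.

For this ring opening the calculation finds a barrier of 25.9 kcal/mol in the gas phase.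

Acetonitrile raises the barrier by 1.2 kcal/mol in the conductor-like model and raises it by 1.4 kcal/mol in SMD.

Toluene raises the barrier by 0.7 kcal/mol in the conductor-like model and raises it by 0.8 kcal/mol in SMD.

Between the two solvents in the conductor-like model the barrier differs by 0.5 kcal/mol, which counts as about the same.

By charge is meant the IAO charge.

The labelled atoms are C5, C6, C7 and C8, the ring carbons of the drawn reactant, where C6-C5 breaks, C6-C7 and C8-C5 rise to double bonds, and C7-C8 drops to a single bond.

At the transition state the labelled atoms bear 0.13 e more charge, signs aside, than at the reactant end of the path.

In every 100 steps computed alike whose labelled atoms bear over 0.10 e more charge, signs aside, at the transition state, acetonitrile in the conductor-like model lowers the barrier in 64, raises it in 16 and leaves it about the same in 20: this step belongs to the 16 with the higher barrier; in SMD acetonitrile raises this step's barrier.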